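`[CH2:9]=[O+:1][O-:7].CN(C)C(=O)[CH:8]=[CH2:4]>>CN(C)C(=O)[C@H:8]1[O:7][O:1][CH2:9][CH2:4]1`

`[CH2:9]=[O+:1][O-:7].C1CC1[CH:8]=[CH2:4]>>C1CC1[C@H:8]1[O:7][O:1][CH2:9][CH2:4]1`

One class holds both reactions shown: taken from left to right as drawn, either one is a 1,3-dipolar cycloaddition of a carbonyl oxide to an alkene.

One group separates the two reactions: the dimethylcarbamoyl member has a dimethylcarbamoyl group on C8, the cyclopropyl member a cyclopropyl group on C8. Left-hand side, both members: the carbonyl oxide, with C9 double-bonded to O1, a formal positive charge on O1 and a formal negative charge on O7, plus a separate alkene whose double bond is C4-C8, with C4 a methylene end. Right-hand side, both members: one molecule with a five-membered ring of three carbons and two adjacent oxygens. Reading round that ring: C8, O7, O1, C9, C4, back to C8. New bonds: C9-C4 forms, and O7-C8 forms. C9-O1 drops to a single bond, C4-C8 drops to a single bond, and the two formal charges are gone. On both sides the changed group is bonded directly to C8, an atom whose bonds change: on the left an alkene carbon, on the right a ring carbon bonded to O7 and C4. O7 and C4 lie one bond further off, C9 and O1 beyond them.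

What is compared throughout is the electronic reaction energy at B3LYP-D3(BJ)/def2-SVP; in the solvent model no structure is relaxed again: reactants and products stand as optimised in the gas phase; for both members the reaction energy is taken between the separate, relaxed molecules of the two sides, right-hand side less left-hand side; a difference of 1.0 kcal/mol or less is too close to call; above that, the lower reaction energy is the more negative or less positive one.

In the gas phase, -68.8 kcal/mol is computed as the reaction energy of the dimethylcarbamoyl member, -69.2 kcal/mol as that of the cyclopropyl member; neither is named as the lower, since 0.4 kcal/mol is too close to call.

Taken in a conductor-like polarizable continuum model of acetonitrile, the reaction energy is -62.7 kcal/mol in the dimethylcarbamoyl member's case and -64.1 kcal/mol in the cyclopropyl member's; the difference comes to 1.4 kcal/mol, and the lower value belongs to the cyclopropyl member.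

The difference, the cyclopropyl member's reaction energy less the dimethylcarbamoyl member's, is itself a reaction energy: that of a formal exchange, the cyclopropyl member's reaction run forwards and the dimethylcarbamoyl member's run backwards.

From the gas phase to the conductor-like model of acetonitrile, +6.1 kcal/mol is the shift of the dimethylcarbamoyl member's reaction energy and +5.1 kcal/mol that of the cyclopropyl member's; the difference between the two changes by 1.0 kcal/mol, from -0.4 kcal/mol to -1.4 kcal/mol.

For 196 counted pairs from 175 reactions of the class, the median sizes are 4.6 kcal/mol for the shift of a reaction energy and 0.6 kcal/mol for the change of a difference; in eight pairs out of ten the change stays at 1.1 kcal/mol or less; of 136 pairs with a lower member in the gas phase, that member is still the lower in the conductor-like model of acetonitrile in 127, the other one in none, and the call is too close in 9; this pair is one of the pairs counted for the class.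

In the case of one more pair from this class, carry the difference in the gas phase over unchanged; eight times out of ten the difference in the conductor-like model of acetonitrile lies within 1.1 kcal/mol of that; in 127 of the 136 ranked pairs the lower member stays the same; for a single reaction energy the median shift is 4.6 kcal/mol: at least twice a difference's 0.6 kcal/mol; the counts compare one setting with the other and give no verdict on the continuum model.

Held against that rule, this pair's difference changes by 1.0 kcal/mol, within the rule's 1.1 kcal/mol; no ranking can be given in the gas phase; in the conductor-like model of acetonitrile the cyclopropyl member is the lower.

How often such an estimate holds was counted on some computed cases of the class; for further cases it may hold less often.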